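Start with the drawing: `Clc1cccc(C[C:9]#[CH:1])c1.Cl[B:3](Cl)[Cl:2]>>Clc1cccc(C/[C:9](=[CH:1]/[Cl:2])[B:3](Cl)Cl)c1`. C1 is the end carbon of the alkyne and carries a hydrogen. C9, the inner alkyne carbon, carries a methylene group, and that group leads to a benzene ring with its own chlorine, which plays no part in the drawn change. B3 carries three chlorines, and Cl2 is one of them.

As drawn, from left to right, this step is a haloboration of an alkyne, boron and the halogen adding to one side over four centres.

Partner A is `[CH:1]#[C:9]Cc1cccc(Cl)c1`, which bears C1 and C9, and partner B is `Cl[B:3](Cl)[Cl:2]`, which bears Cl2 and B3.

Compare the two sides of the arrow. On the right, C9 holds the boron and C1 holds Cl2, while two chlorines stay on boron. So C9-B3 forms, C1-Cl2 forms and B3-Cl2 breaks. C9-C1 is drawn as a triple bond on the left and a double bond on the right.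

That leaves several open questions. Does boron settle onto C9 ahead of the chlorine moving across to C1, or do all three bonds change in step? Is there any intermediate along the way? Which partner hands over electrons? And how high is the climb?

Take the geometry at the top of the climb. The saddle point shows lengths of 1.71 Å for C9-B3 and 2.44 Å for C1-Cl2 and 1.93 Å for B3-Cl2 at the transition state. For scale, the optimised structures have B3-Cl2 at 1.75 Å at the reactant end of the path, C9-B3 at 1.56 Å at the product end of the path and C1-Cl2 at 1.74 Å.

How far has each bond come? By bond order is meant the Wiberg bond order in the IAO basis, by charge the IAO charge, at B3LYP-D3(BJ)/def2-SVP. C9-B3 has covered 64% of the way to its product bond order at the transition state. On the chlorine's side, C1-Cl2 has covered 24% of the way to its product bond order, and B3-Cl2 has covered 33% of the way to its product bond order. On average the three forming and breaking bonds stand at 41% of their change in bond order, and this is a central transition state.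

What about the sequence? Along the path the bonds change in one stage. Along the path C1-Cl2 lags behind C9-B3, and along the path C9-B3 changes before B3-Cl2.

Now the direction of electron flow, starting from the orbitals of the two partners. The gap from the HOMO of partner A to the LUMO of partner B at B3LYP-D3(BJ)/def2-SVP, 5.3 eV, is smaller than the gap from the HOMO of partner B to the LUMO of partner A at B3LYP-D3(BJ)/def2-SVP, 7.9 eV. At the saddle point, partner A has given up 0.32 e of charge at the transition state. On C1 itself, the calculation places C1 with a charge of -0.23 e at the reactant end of the path, and then C1 with a charge of 0.01 e at the transition state.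

Next come the energies. Energies are given in free energy (harmonic, 1 M) at ωB97M-V/def2-TZVP//B3LYP-D3(BJ)/def2-SVP in the gas phase and a barrier is counted from the complex of the two partners, unless something else is named. For this step the calculation gives a 26.6 kcal/mol barrier in free energy (harmonic, 1 M) above the complex of the two partners at ωB97M-V/def2-TZVP//B3LYP-D3(BJ)/def2-SVP in the gas phase.

What does it cost, in electronic energy, to bend each partner into shape? The electronic distortion energy of partner A at B3LYP-D3(BJ)/def2-SVP in the gas phase, 17.4 kcal/mol, is smaller than that of partner B, 29.4 kcal/mol.

And where does the step end? The path closes with a reaction energy of -8.4 kcal/mol in free energy (harmonic, 1 M) between the minima at the two ends of the path at ωB97M-V/def2-TZVP//B3LYP-D3(BJ)/def2-SVP in the gas phase.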